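Note to self, start with the bonds in `C[Si](C)(C)C/C=[C:4]1/[CH2:9][C:5](=O)[O:7]1>>C[Si](C)(C)CC=[C:4]=[O:7].O=[C:5]=[CH2:9]`: C9-C4 and C5-O7 break, C9-C5 rises to a double bond, and O7-C4 rises to a double bond. The step drawn here, read from left to right, is a [2+2] cycloreversion of a 4-alkylidene beta-lactone to two ketenes.

One reactant, two products. The reactant's ring has four atoms, running C4, C9, C5, O7 and closing back onto C4. C5 carries a carbonyl oxygen outside the ring, and that oxygen has no label. C9 is a plain methylene between C4 and C5, with two hydrogens and no other group. O7 is the ring oxygen, bonded to C4 and C5 and to nothing else. C4 has its two ring bonds, to C9 and O7, plus a double bond to a carbon outside the ring. That outside carbon bears one hydrogen and a trimethylsilylmethyl group, so two carbons lie between the silicon and C4. The silicon carries three methyl groups, and its fourth bond goes to the methylene.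

The two bonds that break, C9-C4 and C5-O7, share no atom, so the ring comes apart into two fragments. C4 stays bonded to O7, and C9 stays bonded to C5.

What's new: the fragment with C4 and O7 is `C[Si](C)(C)CC=[C:4]=[O:7]`, a ketene in which C4 now bears a double bond to O7 beside its double bond to the outside carbon. The fragment with C5 and C9 is `[CH2:9]=[C:5]=O`, where C5 now bears double bonds to C9 and to its carbonyl oxygen, and C9 keeps its two hydrogens.

Geometries from B3LYP-D3(BJ)/def2-SVP; on them electronic energies in the gas phase, barriers from the reactant at its lowest located minimum. From B3LYP-D3(BJ)/def2-SVP to B3LYP-D3(BJ)/def2-TZVP this step's barrier goes from 48.8 kcal/mol to 44.7 kcal/mol: by -4.1 kcal/mol. That move has a median of -4.1 kcal/mol in its class (42 steps computed alike) and runs from -4.5 kcal/mol to -3.4 kcal/mol in eight of ten: this step lies inside that span. For a next step of this class computed alike: add the class's median to the barrier at B3LYP-D3(BJ)/def2-SVP and allow for 0.7 kcal/mol: in eight of ten or more of these steps the sum lay that near the barrier at B3LYP-D3(BJ)/def2-TZVP. For this step too the sum came within the allowance: 44.7 kcal/mol, 0.0 kcal/mol from its barrier at B3LYP-D3(BJ)/def2-TZVP; with nothing added the two barriers lie 4.1 kcal/mol apart; this step is itself among the 42 steps counted.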